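The forecaster could see the drawn structures, the list of bonds that change, the level and the medium, and it could see no number from the calculation. The step it was handed is `CCC[CH2:6][C@@H:2](C)[N+:7](C)(C)[O-:9]>>CCC/[CH:6]=[CH:2]\C.C[N:7](C)[OH:9]`. The step drawn here, read from left to right, is a Cope elimination.

Start with the drawing. On the left side, N7 carries a formal positive charge, two methyl groups and O9, and O9 carries a formal negative charge. N7 is also joined to C2. C2 bears a methyl group and is bonded to C6, and C6 bears a propyl chain and the hydrogen H6. On the right side stand an alkene and a small neutral molecule with an oxygen-hydrogen group on N7. H6-O9 forms, H6-C6 breaks, C2-N7 breaks, and C6-C2 rises to a double bond.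

The forecaster reasoned that O9 is the base here and that no outside base is needed. It pictured O9 reaching back to H6 as C2-N7 lets go, with C2, N7, O9, H6 and C6 closed in a ring at the transition state. The forecaster judged an internal step of this kind geometrically easy and judged O9 a rather strong internal base. The forecaster concluded that the barrier should sit among pericyclic-like eliminations and well apart from bond homolysis. It thought that the cis alkene would push the barrier slightly up. It expected H6-C6 to be clearly stretched at the transition state with the hydrogen on its way across to oxygen. It expected C2-N7 to look clearly broken in character and yet to stay short of the distance where the fragments separate. The forecaster concluded that the transition state would sit evenly between reactant-like and product-like, a central one.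

Now the calculation. For the energies, here the level is ωB97M-V/def2-TZVP//B3LYP-D3(BJ)/def2-SVP in the gas phase, energies are told in electronic energy and a barrier is measured from the reactant at its lowest located minimum, save where something else is named. How high is the climb from the reactant? The calculation gives a barrier of 28.6 kcal/mol at ωB97M-V/def2-TZVP//B3LYP-D3(BJ)/def2-SVP in the gas phase, in electronic energy, above the reactant at its lowest located minimum. The blind forecast of 28.0 kcal/mol for the barrier in electronic energy above the reactant at its lowest located minimum at ωB97M-V/def2-TZVP//B3LYP-D3(BJ)/def2-SVP in the gas phase lies 0.6 kcal/mol under the calculated value and counts as a hit. Across the whole step it puts a reaction energy of 6.4 kcal/mol at ωB97M-V/def2-TZVP//B3LYP-D3(BJ)/def2-SVP in the gas phase, in electronic energy, between the separate, relaxed molecules of the two sides.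

Next come the two bonds that must go and the one that must appear. The hydrogen's old bond to carbon shows H6-C6 measuring 1.10 Å at the reactant end of the path and H6-C6 measuring 1.31 Å at the transition state. The forecast of 1.35 Å for H6-C6 is 0.04 Å longer than the calculated value and counts as a hit. On the carbon-nitrogen side the optimised structures have C2-N7 measuring 1.56 Å at the reactant end of the path and C2-N7 measuring 2.15 Å at the transition state. The forecast of 2.05 Å for C2-N7 is 0.10 Å shorter than the calculated value and counts as a hit. The hydrogen's new bond to oxygen stands with H6-O9 measuring 1.29 Å and H6-O9 measuring 0.97 Å at the product end of the path.

The remaining question is how far each bond has come at the top of the climb. For that, by bond order is meant the Wiberg bond order in the IAO basis, by charge the IAO charge, at B3LYP-D3(BJ)/def2-SVP. Oxygen, the atom that takes up the hydrogen, carries -0.71 e on O9 at the reactant end of the path and -0.50 e on O9 at the transition state. Nitrogen carries 0.28 e on N7 at the reactant end of the path and 0.10 e on N7 at the transition state. The hydrogen in transit carries 0.16 e on H6 at the reactant end of the path and 0.23 e on H6 at the transition state.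

At the saddle point the computed structure has H6-C6 with a bond order of 0.49, H6-O9 with a bond order of 0.39 and C2-N7 with a bond order of 0.36. Between the two carbons it has C6-C2 with a bond order of 1.33. The bond order of H6-C6 at the transition state, 0.49, is larger than that of C2-N7, 0.36. Along the path the bonds change in one stage, and along the path H6-C6 and H6-O9 change together. H6-C6 has covered 48% of the way to its product bond order at the transition state, and H6-O9 has covered 46% of the way to its product bond order. At the transition state, H6-C6 and H6-O9 are about equally far along. For the carbon-nitrogen bond, C2-N7 has covered 58% of the way to its product bond order at the transition state. The three forming and breaking bonds have made 51% of their change in bond order on average, with a synchronicity of 0.93 at the transition state. The blind forecast that the transition state would be central holds: this is a central transition state.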